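Question: which bonds change in the step `O=[N+]([O-])c1cccc([C:6](=[O:7])[N-:9][N+:8]#[C:1]c2ccccc2)c1>>O=[N+]([O-])c1cccc(-[c:6]2[o:7][c:1](-c3ccccc3)[n:8][n:9]2)c1`, and what barrier does it have?

The step drawn here, read from left to right, is a ring closure of an N-acyl nitrile imine to a 1,3,4-oxadiazole.

The reacting atoms form an open chain with a group at each end. At one end stands C1, which carries a phenyl group. At the other end stands the carbonyl carbon C6, which carries a benzene ring, and that ring bears a nitro group in the meta position relative to C6. Two nitrogens lie between these ends, and neither carries a substituent. Read from the carbonyl oxygen, the chain runs O7, C6, N9, N8, C1. O7 is doubly bonded to C6, C6 is singly bonded to N9, N9 is singly bonded to N8, and N8 is triply bonded to C1. N9 carries a formal negative charge and N8 a formal positive charge. The nitro group holds its own pair of formal charges, on its nitrogen and on one oxygen, and the molecule as a whole is neutral.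

The two ends of the chain, O7 and C1, become bonded: C1-O7 forms, and it is the one new bond of the step. No bond breaks. C6-O7 drops to a single bond. N9-C6 rises to a double bond. C1-N8, triple in the reactant, is a double bond in the product ring written with alternating bonds. The product has a new five-membered ring of one oxygen, two nitrogens and two carbons. Its ring nitrogens N8 and N9 are formally neutral, and C1 and C6 keep their aryl groups.

The geometries come from B3LYP-D3(BJ)/def2-SVP; the barriers, electronic energies in the gas phase, count from the reactant at its lowest located minimum.

From B3LYP/def2-SVP to B3LYP-D3(BJ)/def2-SVP this step's barrier goes from 8.4 kcal/mol to 7.1 kcal/mol: by -1.3 kcal/mol.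

That move has a median of -1.2 kcal/mol in its class (49 steps computed alike) and runs from -1.3 kcal/mol to -0.9 kcal/mol in eight of ten: this step lies at the lower edge of that span.

A next step of this class computed alike: its barrier at B3LYP/def2-SVP plus the class's median, give or take 0.3 kcal/mol, is what to expect at B3LYP-D3(BJ)/def2-SVP: it held in eight of ten or more of these steps.

On this step itself 8.4 kcal/mol with the median added gives 7.2 kcal/mol, 0.1 kcal/mol from the 7.1 kcal/mol at B3LYP-D3(BJ)/def2-SVP: within that allowance; with nothing added the two barriers lie 1.3 kcal/mol apart; this step is itself among the 49 steps counted.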